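`FC(F)(F)[C:2]#[N+:6][S-:1].FC(F)(F)[N:7]=[CH2:4]`

Which bonds does the step below make, what stands on each of its two sides, and where does the step stand in its class?

A trifluoromethyl group sits on C2, a second one sits on N7, and C4 is a methylene end with two hydrogens, in the step `FC(F)(F)[C:2]#[N+:6][S-:1].FC(F)(F)[N:7]=[CH2:4]>>FC(F)(F)[C:2]1=[N:6][S:1][N:7](C(F)(F)F)[CH2:4]1`.

As drawn, from left to right, this step is a 1,3-dipolar cycloaddition of a nitrile sulfide to an imine. This way round is one of two ways in which these two partners could add; calculation alone does not settle which way such partners take in an experiment.

The left side holds two molecules. In the nitrile sulfide, C2 is triple-bonded to N6, and N6 is bonded to the terminal sulfur S1; N6 carries a formal positive charge and S1 a formal negative charge. In the imine, C4 is double-bonded to N7. The right side holds one neutral molecule, a five-membered ring of two carbons, two nitrogens and one sulfur.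

Two bonds form: C2-C4 joins the nitrile carbon to the methylene end of the imine, and S1-N7 joins the sulfur to the imine nitrogen. No bond is gone from the drawing. C2-N6 drops to a double bond, and C4-N7 drops to a single bond. In the product, S1 is bonded to N6 and N7 and carries no formal charge, and N7 bears S1, C4 and its trifluoromethyl group.

By reaction energy is meant the difference between the separate, relaxed molecules of the two sides; all energies are electronic energies in the gas phase; the two levels differ in how the energy is computed, not in the structures: the geometries are those of B3LYP-D3(BJ)/def2-SVP. The reaction energy of this step is -40.0 kcal/mol at B3LYP-D3(BJ)/def2-SVP, -37.9 kcal/mol at B3LYP-D3(BJ)/def2-TZVP; the shift is +2.1 kcal/mol. In this class, with 69 steps counted, shifts run from +3.6 kcal/mol to +6.6 kcal/mol in eight cases of ten, with a median of +5.1 kcal/mol; this step is not among those counted; it lies under that span. As to a further step of the class, the reaction energy at B3LYP-D3(BJ)/def2-TZVP is estimated as the one at B3LYP-D3(BJ)/def2-SVP plus 5.1 kcal/mol; 1.5 kcal/mol is the margin (how far that span reaches from its median); the margin is on the shift between the two levels alone, not on how accurate either level is. On this step: -40.0 kcal/mol plus 5.1 kcal/mol gives -34.9 kcal/mol; the calculation at B3LYP-D3(BJ)/def2-TZVP has -37.9 kcal/mol, 3.0 kcal/mol away, outside the margin. On the same geometries the more reliable ωB97M-V/def2-TZVP gives this step a reaction energy of -50.1 kcal/mol.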